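What has to happen in `C[C:1]([CH:5]=[CH2:4])=[CH2:9].O=C1C=C(Cl)C(=O)[CH:6]=[CH:3]1>>C[C:1]1=[CH:5][CH2:4][C@H:6]2C(=O)C(Cl)=CC(=O)[C@H:3]2[CH2:9]1`, and how high is its barrier?

The step drawn here, read from left to right, is a Diels-Alder reaction.

Two bonds have to be made: C4-C6 forms and C9-C3 forms. No bond breaks outright. C4-C5, C1-C9 and C6-C3 each drops to a single bond, and C5-C1, single as drawn, rises to a double bond.

Take the two molecules in turn. The diene `[CH2:4]=[CH:5][C:1](=[CH2:9])C` is isoprene, an open chain of four carbons running C9, C1, C5, C4. Its two ends, C9 and C4, are methylene carbons, each bearing two hydrogens. The inner carbon C1 bears the methyl group, and the inner carbon C5 bears one hydrogen.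

The partner `O=C1[CH:3]=[CH:6]C(=O)C(Cl)=C1` is a chlorinated benzoquinone: a six-membered ring with two carbonyl groups opposite each other and a carbon-carbon double bond on each side between them. The double bond that reacts is C6-C3. C6 and C3 each bear one hydrogen, and each is joined to a carbonyl carbon. The chlorine stands on the other double bond, on the ring carbon next to the carbonyl carbon that C6 is joined to. The labels pair the ends of the two molecules: C4 with C6, and C9 with C3.

In the transition state the reacting atoms form a ring of six atoms, and its shape is exo.

The product has one new six-membered ring, made of C1, C5, C4, C6, C3 and C9, which shares C6-C3 with the quinone ring. Its double bond is C5-C1, with the methyl group on C1. C6 now bears C4, and C3 now bears C9, each keeping its hydrogen. The chlorine-bearing double bond and both carbonyl groups stand as they did.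

Counted from the separated molecules: electronic energies, gas phase, geometries from B3LYP-D3(BJ)/def2-SVP throughout.

The barrier of this step: 15.2 kcal/mol at M06-2X/def2-TZVP; 15.8 kcal/mol at ωB97M-V/def2-TZVP; the move, +0.6 kcal/mol.

Of its class 3,831 steps are computed alike: for them that move has a median of +0.7 kcal/mol, and eight of ten lie between -0.2 kcal/mol and +1.2 kcal/mol: this step lies inside that span.

The barrier at M06-2X/def2-TZVP with the class's median added came within 0.9 kcal/mol of the barrier at ωB97M-V/def2-TZVP in eight of ten or more of these steps: allow for as much on a next step of the class.

Held against this step: the sum, 15.9 kcal/mol, lies 0.1 kcal/mol from the barrier at ωB97M-V/def2-TZVP, 15.8 kcal/mol: inside the allowance.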